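`F[C:6](F)(F)[S@+:7]([CH2-:3])[CH2:9][CH3:4]>>F[C:6](F)(F)[S:7][CH3:3].[CH2:9]=[CH2:4]`

`O=[N+]([O-])c1cc[c:6]([S@@+:7]([CH2-:3])[CH2:9][CH3:4])cc1>>O=[N+]([O-])c1cc[c:6]([S:7][CH3:3])cc1.[CH2:9]=[CH2:4]`

The two reactions drawn here belong to one class: read from left to right, each is an alpha',beta elimination of a free sulfonium ylide over five centres, the ylide carbon taking the beta hydrogen, giving an alkene and a sulfide.

The single change between the two structures is the group on S7: the trifluoromethyl member carries a trifluoromethyl group there, the 4-nitrophenyl member a 4-nitrophenyl group. Either group is bonded to S7 through C6, which in the trifluoromethyl member is the carbon bearing three fluorines and in the 4-nitrophenyl member is the ring carbon para to the nitro group. Each reactant is a neutral molecule with formal charges on two neighbouring atoms: S7 is positive and the methylene carbon C3 negative. S7 also bears an ethyl group, attached through C9, whose terminal carbon C4 holds the hydrogen H4. In both members the H4-C3 bond forms, the H4-C4 bond breaks, the C9-S7 bond breaks, and C4-C9 rises to a double bond. The changed group thus stands on an atom at which a bond breaks, and C6 belongs to none of these bonds. C3 ends as the methyl group of a sulfide: methyl trifluoromethyl sulfide from the trifluoromethyl member, methyl 4-nitrophenyl sulfide from the 4-nitrophenyl member. The second product of both is ethene.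

Each structure is the one optimised in the gas phase, with the solvent model added by a single-point calculation; gaps of 1.0 kcal/mol or less are left uncalled; for either member a barrier is the height above the reactant at its lowest located minimum; the numbers compared are electronic energies at B3LYP-D3(BJ)/def2-SVP.

In the gas phase the calculation gives 13.3 kcal/mol for the trifluoromethyl member and 12.3 kcal/mol for the 4-nitrophenyl member: the two lie 1.0 kcal/mol apart, too close to call.

The trifluoromethyl member comes to a barrier of 14.2 kcal/mol in a conductor-like polarizable continuum model of toluene, the 4-nitrophenyl member to one of 12.9 kcal/mol; the 4-nitrophenyl member's is the lower by 1.3 kcal/mol.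

Set against the gas phase, the conductor-like model of toluene moves the trifluoromethyl member's barrier by +0.9 kcal/mol and the 4-nitrophenyl member's by +0.6 kcal/mol; the gap between the two, counted as the 4-nitrophenyl member's barrier less the trifluoromethyl member's, changes from -1.0 kcal/mol to -1.3 kcal/mol, by 0.3 kcal/mol.

Over 51 counted pairs, made of 49 reactions of this class, the sizes of the moves have these medians: 0.6 kcal/mol for a barrier, 0.1 kcal/mol for a gap; for eight of ten gaps the move is 0.5 kcal/mol or less; where the gap is called in the gas phase, in 17 pairs, the order holds in the conductor-like model of toluene in 15, turns in none and is too close to call in 2; this pair is among those counted.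

When a further pair of the class is taken up, take the gap in the gas phase as the estimate of the gap in the conductor-like model of toluene, usually to within 0.5 kcal/mol; against a gap's 0.1 kcal/mol, a barrier's own median move is 0.6 kcal/mol: twice as much or more; none of these numbers says how accurate the continuum model is.

The gap of this pair moves by 0.3 kcal/mol, which lies within the 0.5 kcal/mol that covers eight cases of ten; too close to call in the gas phase, the pair's order is called in the conductor-like model of toluene: the 4-nitrophenyl member has the lower barrier.

How often such an estimate holds was counted on some computed cases of the class; for further cases it may hold less often.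

With the geometries unchanged, a better level, ωB97M-V/def2-TZVP, gives gas-phase barriers of 21.9 kcal/mol for the trifluoromethyl member and 20.6 kcal/mol for the 4-nitrophenyl member.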